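A: Take `C[Se@@:2](=[O:3])[CH2:5]/[CH:6]=[CH:8]/c1ccncc1>>C[Se:2][O:3][C@@H:8](c1ccncc1)[CH:6]=[CH2:5]`. C8-O3 has to form and C5-Se2 has to break. Within the same step, C6-C5 rises to a double bond, C8-C6 drops to a single bond and Se2-O3 drops to a single bond.

B: Where does that leave the groups?

A: O3 ends up on C8, the carbon that carries the pyridine ring, and it keeps its bond to selenium, which keeps its methyl group. C5 becomes a methylene end.

A: As drawn, from left to right, this step is a [2,3]-sigmatropic rearrangement of an allylic sulfoxide or selenoxide (the Mislow-Evans type).

B: And the atoms that take part?

A: Se2, O3, C8, C6 and C5 form a ring of five atoms at the transition state.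

B: Then what is open? How high is that saddle point, and can one number describe it? How far does the number move with the level of theory, and how far with the medium? Where does the step lead?

A: For a start, energies are given in electronic energy at ωB97M-V/def2-TZVP//B3LYP-D3(BJ)/def2-SVP in the gas phase, unless something else is named, and a barrier is counted from the reactant at its lowest located minimum. The climb to the saddle point comes out as a 16.6 kcal/mol barrier in electronic energy above the reactant at its lowest located minimum at ωB97M-V/def2-TZVP//B3LYP-D3(BJ)/def2-SVP in the gas phase.

B: Is that the only figure for this saddle point?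

A: With the saddle point and the minima on both sides kept as optimised at B3LYP-D3(BJ)/def2-SVP, the barrier in electronic energy above the reactant at its lowest located minimum in the gas phase comes to 8.4 kcal/mol at B3LYP-D3(BJ)/def2-SVP, 14.0 kcal/mol at M06-2X/6-31G(d), 11.8 kcal/mol at PBE0-D3(BJ)/def2-SVP, 14.4 kcal/mol at PBE0-D3(BJ)/def2-TZVP and 16.6 kcal/mol at ωB97M-V/def2-TZVP.

B: What does each shift come to, one at a time?

A: Three shifts can be stated. Set against B3LYP-D3(BJ)/def2-SVP, PBE0-D3(BJ)/def2-SVP//B3LYP-D3(BJ)/def2-SVP raises the barrier, counted from the reactant at its lowest located minimum, by 3.4 kcal/mol, both in electronic energy in the gas phase.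

B: And that functional with the other basis set?

A: Set against B3LYP-D3(BJ)/def2-SVP, PBE0-D3(BJ)/def2-TZVP//B3LYP-D3(BJ)/def2-SVP raises the barrier, counted from the reactant at its lowest located minimum, by 6.0 kcal/mol, both in electronic energy in the gas phase.

B: The remaining level?

A: Set against B3LYP-D3(BJ)/def2-SVP, M06-2X/6-31G(d)//B3LYP-D3(BJ)/def2-SVP raises the barrier, counted from the reactant at its lowest located minimum, by 5.6 kcal/mol, both in electronic energy in the gas phase.

B: Now the medium, with two solvents and two continuum models for each.

A: Going from the gas phase to a conductor-like polarizable continuum model of acetonitrile at B3LYP-D3(BJ)/def2-SVP, in electronic energy, raises the barrier, counted from the reactant at its lowest located minimum, by 3.3 kcal/mol.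

B: The other model of that solvent?

A: Going from the gas phase to the SMD (solvation model based on density) continuum model of acetonitrile at B3LYP-D3(BJ)/def2-SVP, in electronic energy, raises the barrier, counted from the reactant at its lowest located minimum, by 3.6 kcal/mol.

B: And the second solvent?

A: Going from the gas phase to a conductor-like polarizable continuum model of toluene at B3LYP-D3(BJ)/def2-SVP, in electronic energy, raises the barrier, counted from the reactant at its lowest located minimum, by 1.7 kcal/mol.

B: Its other model?

A: Going from the gas phase to the SMD (solvation model based on density) continuum model of toluene at B3LYP-D3(BJ)/def2-SVP, in electronic energy, raises the barrier, counted from the reactant at its lowest located minimum, by 1.9 kcal/mol.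

B: Where does the step lead, then?

A: The step has a reaction energy of -13.9 kcal/mol in electronic energy between the minima at the two ends of the path at B3LYP-D3(BJ)/def2-SVP in the gas phase. The same path shows a reaction energy of -12.6 kcal/mol in electronic energy between the minima at the two ends of the path at ωB97M-V/def2-TZVP//B3LYP-D3(BJ)/def2-SVP in the gas phase.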